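How far along its path does the saddle point of the step `c1ccc([C@@H:8]2[CH:4]=[CH:5][CH:3]=[CH:1]2)cc1>>c1ccc([C:8]2=[CH:4][CH:5]=[CH:3][CH2:1]2)cc1` lie, and where does that place it among the steps of its class?

H8-C1 has to be made and H8-C8 has to be broken. The step drawn here, read from left to right, is a [1,5]-sigmatropic hydrogen shift.

The reactant `[CH:5]1=[CH:4][CH:8](c2ccccc2)[CH:1]=[CH:3]1` is a cyclopentadiene with a ring of five carbon atoms and a phenyl group on its one saturated ring carbon. That carbon is C8. It bears H8 and the phenyl group, and its two ring neighbours are C4 and C1. C4 carries a double bond to C5, C3 carries a double bond to C1, and C5 is joined to C3 by a single bond. Each of C1, C3, C4 and C5 bears one hydrogen atom and no other group.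

The product `[CH:5]1=[CH:3][CH2:1][C:8](c2ccccc2)=[CH:4]1` is again a phenyl-substituted cyclopentadiene, an isomer of the reactant, with the same five ring atoms in the same sequence. Its saturated ring carbon is now C1, which holds the former H8 beside the hydrogen atom it already had, and so is a methylene group. C8 keeps the phenyl group and now bears no hydrogen atom.

H8 therefore passes from C8 to its ring neighbour C1. H8-C8 breaks and H8-C1 forms in the same step. Around the other side of the ring, C8-C4 rises to a double bond, C4-C5 drops to a single bond, C5-C3 rises to a double bond and C3-C1 drops to a single bond. The ring of the product thus has two double bonds again, one between C8 and C4 and one between C5 and C3.

The phenyl group stands directly on C8, one of the two carbons between which H8 moves. In the reactant it is attached to a saturated carbon, and in the product to a carbon of a double bond. C1, the carbon that receives H8, carries only hydrogen on both sides of the arrow. Neither structure holds a heteroatom or a formal charge. What changes in the drawing is the place of H8 and of the two double bonds, on a carbon skeleton that stays as it is.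

How far a bond has come means the share that it has made of its change in Wiberg bond order between the path's two ends; energies are electronic, at B3LYP-D3(BJ)/def2-SVP, in the gas phase, counted from the minimum at the reactant end of the path. This step's barrier is 23.0 kcal/mol and its reaction energy -7.4 kcal/mol. The saddle point in numbers: H8-C1 1.34 Å (bond order 0.41) and H8-C8 1.29 Å (bond order 0.46). 47%: so far, on the mean, the two forming and breaking bonds have come at the saddle point; over 508 steps of the class, computed alike, the median is 49%, and the middle eight tenths run from 47% to 51%: this step lies at the lower edge of that span, within a point of its end. Halved at the median of their reaction energies, -3.4 kcal/mol, these steps show a median of 49% at the saddle points of the half with the lower reaction energies and of 50% in the other half: within a point of each other: in this class the two halves do not part; this step is of the half with the lower reaction energies. Over 87 classes computed alike the classes' saddle points lie at a median of 27% in the most downhill third of the classes, by their median reaction energies (-107.9 kcal/mol to -31.5 kcal/mol), of 39% in the middle third and of 51% in the third at the uphill end (-9.5 kcal/mol to +39.7 kcal/mol); this step's class, at -3.4 kcal/mol, stands in the last third; for related steps textbooks know this direction, the more downhill the earlier the saddle point, as the Hammond postulate. On a next step of this step's class allow for 2 points to either side of the class's median: eight of ten or more of its steps lie within that.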